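Two bonds have to be made in `Br[C:4]#[N+:9][O-:6].COC[C:7](C)=[CH2:5]>>COC[C@@:7]1(C)[C:4](Br)=[N:9][O:6][CH2:5]1`: C4-C7 and O6-C5. None has to be broken outright. As drawn, C4-N9 drops from a triple to a double bond, and C7-C5 drops to a single bond.

What do these changes build? On one side stands a chain of three atoms, with bromine on C4, then N9, then O6. On the other stands the alkene, with a methyl and a methoxymethyl group on C7 and a bare methylene end at C5. Joining both ends of the chain to the alkene closes a five-membered ring that runs C7, C4, N9, O6, C5.

The step drawn here, read from left to right, is a 1,3-dipolar cycloaddition of a nitrile oxide to an alkene.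

Where do the structures come from? The saddle point and the minima on both sides were optimised at B3LYP-D3(BJ)/def2-SVP, and every other level here is a single point on those geometries. Two questions stay open: how high is the barrier, and how far does the number differ from level to level?

The setting, unless another is named: electronic energy, B3LYP-D3(BJ)/def2-SVP, the gas phase, with a barrier measured from the separated molecules. At the saddle point the reacting atoms form a ring of five atoms, and the climb to it comes out as a barrier that comes to 6.6 kcal/mol above the separated molecules, in electronic energy at B3LYP-D3(BJ)/def2-SVP in the gas phase. For the step as a whole, the calculation finds a -51.3 kcal/mol reaction energy between the separate, relaxed molecules of the two sides, in electronic energy at B3LYP-D3(BJ)/def2-SVP in the gas phase.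

What becomes of these numbers at B3LYP/def2-SVP, which keeps the basis set of the geometry's level? The saddle point now stands at a barrier that comes to 14.8 kcal/mol above the separated molecules, in electronic energy at B3LYP/def2-SVP//B3LYP-D3(BJ)/def2-SVP in the gas phase. The step as a whole comes to a -43.3 kcal/mol reaction energy between the separate, relaxed molecules of the two sides, in electronic energy at B3LYP/def2-SVP//B3LYP-D3(BJ)/def2-SVP in the gas phase. Going from B3LYP-D3(BJ)/def2-SVP to B3LYP/def2-SVP//B3LYP-D3(BJ)/def2-SVP, in electronic energy in the gas phase, raises the barrier, counted from the separated molecules, by 8.2 kcal/mol.

And at ωB97M-V/def2-TZVP, which differs from the geometry's level in both functional and basis set? Here the computed climb is a barrier that comes to 12.1 kcal/mol above the separated molecules, in electronic energy at ωB97M-V/def2-TZVP//B3LYP-D3(BJ)/def2-SVP in the gas phase. Across the whole step there is a -58.2 kcal/mol reaction energy between the separate, relaxed molecules of the two sides, in electronic energy at ωB97M-V/def2-TZVP//B3LYP-D3(BJ)/def2-SVP in the gas phase. Going from B3LYP-D3(BJ)/def2-SVP to ωB97M-V/def2-TZVP//B3LYP-D3(BJ)/def2-SVP, in electronic energy in the gas phase, raises the barrier, counted from the separated molecules, by 5.5 kcal/mol.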